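Start with what sits at the reacting atoms of `[C-:4]#[O+:5].CC(C)=[C:2](N)[NH:9]O>>CC(C)=[C:2](N)[C:4](=[O:5])[NH:9]O`: C2 bears an amino group and N9 and stands in a double bond to a carbon with two methyl groups, N9 bears a hydrogen and a hydroxy group, and C4 has O5 as its only neighbour. A carbon-carbon bond forms, a carbon-nitrogen bond forms, a carbon-nitrogen bond breaks and a carbon-oxygen triple bond becomes a double bond: this step and the other members of its class, steps that start from two molecules, taken from a public data set and computed anew, share this pattern of bonds. The class takes in which changing bonds share an atom and leaves out all else in a structure; in size the members go up to 10 non-hydrogen atoms.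

What are the two molecules? The first, `[C-:4]#[O+:5]`, is carbon monoxide: a triple bond joins C4 and O5, with a formal negative charge on C4 and a formal positive charge on O5. The second, `CC(C)=[C:2](N)[NH:9]O`, is an alkene with no ring in it, and its N9 is a nitrogen joined to an oxygen.

Which bonds change, and between which atoms? N9-C2 breaks. C4-C2 forms as a new bond, C4 gains N9 as a new neighbour through N9-C4 in the same step, and C4-O5 becomes a double bond. What ring is there at the saddle point? C2, C4 and N9 form a three-membered ring, and O5 lies outside it.

What is new in the product, `CC(C)=[C:2](N)[C:4](=[O:5])[NH:9]O`? C2 now bears C4 where it bore N9, and C4 is a carbonyl carbon bearing C2 and N9, with both formal charges gone.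

Both barriers count from the separated molecules, at B3LYP-D3(BJ)/def2-SVP, with geometries and harmonic frequencies of that level, as ideal gases at 298.15 K and 1 atm each; in this class two molecules meet at the saddle point. To reach a free energy of activation the electronic barrier is corrected for zero-point energy, for thermal enthalpy and, through minus the temperature times its change, for entropy. This step's barrier goes from 54.5 kcal/mol in electronic energy to 66.4 kcal/mol in free energy: by +11.9 kcal/mol. +12.8 kcal/mol is the entropy term by itself: where two molecules moved and turned freely, one unit does so at the saddle point, and the rest has become vibration. In the 66 steps counted for this class the median correction is +10.5 kcal/mol, four in five from +9.5 kcal/mol to +11.4 kcal/mol; this step's correction lies over that range. For a further step of the class: its electronic barrier plus 10.5 kcal/mol, margin 1.0 kcal/mol: enough in at least four of five counted steps. This step's own sum, 65.0 kcal/mol, misses the computed 66.4 kcal/mol by 1.4 kcal/mol: outside the margin. With the geometries unchanged, a better level, ωB97M-V/def2-TZVP, gives this step an electronic barrier of 65.9 kcal/mol.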